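Notes to self on the ethyl shift in `C[C-:4]=[N+:1]=[C:5](N)[CH:9](N)[CH2:6]C`, going to `C/[C:4](=[N:1]/[C:5](N)=[CH:9]/N)[CH2:6]C`.

Start with what sits where. C4 carries the formal negative charge and one methyl group, and it is doubly bonded to N1, which carries the formal positive charge. N1 is doubly bonded on its other side to C5. C5 bears an amino group and is singly bonded to C9. C9 has its own amino group, one hydrogen, and the methylene carbon C6, which carries a terminal methyl; C6 and that methyl make up an ethyl group hanging on C9.

In the product the ethyl group is on C4. That means C6-C9 breaks and C6-C4 forms. The chain C4, N1, C5, C9 stays connected throughout, and the migrating carbon leaves one end of it and lands on the other. The drawn bonds in the chain are rearranged as well: C5-C9 rises to a double bond, and C5-N1 drops to a single bond. The formal charges on C4 and N1 are gone in the product.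

Questions to carry along the path. How does C6 stand between C9 and C4 at points on either side of the top? Where does the transition state lie? How high is the barrier?

Conventions for what comes next: charges are IAO charges and bond orders are Wiberg bond orders in the IAO basis. Also, energies are given in electronic energy at B3LYP-D3(BJ)/def2-SVP in the gas phase, unless something else is named, and a barrier is counted from the minimum at the reactant end of the path.

Look at C6 and its two partners on the reactant side of the top: 23% into the stretch of the path in which the bonds change, the electronic energy at B3LYP-D3(BJ)/def2-SVP in the gas phase stands at 40.7 kcal/mol above the minimum at the reactant end of the path; C6-C4 is 2.47 Å long (bond order 0.14), C6-C9 is 1.91 Å long (0.76).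

Next thing to pin down is the position of the top itself. On that, the transition state comes at 42% of the stretch of the path in which the bonds change, and judged by how far the bond changes have come, the transition state is central. For each of the two bonds to C6 there is also a midpoint of its own: C6-C9 is half changed at 41% of the stretch of the path in which the bonds change, and C6-C4 is half changed at 51% of that stretch. As for the overall form, the path runs in one stage.

Now the same two distances at a point beyond the top, on the product side, with the energy that goes with them: 74% into the stretch of the path in which the bonds change, the electronic energy at B3LYP-D3(BJ)/def2-SVP in the gas phase stands at 29.6 kcal/mol above the minimum at the reactant end of the path; C6-C4 is 2.05 Å long (bond order 0.76), C6-C9 is 2.42 Å long (0.09).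

That leaves the height. The calculation gives a barrier of 47.9 kcal/mol in electronic energy above the minimum at the reactant end of the path at B3LYP-D3(BJ)/def2-SVP in the gas phase. A single-point energy on the same geometries yields a barrier of 51.2 kcal/mol in electronic energy above the minimum at the reactant end of the path at ωB97M-V/def2-TZVP//B3LYP-D3(BJ)/def2-SVP in the gas phase.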